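In `COC(OC)[C:4]1=[C:6](C(F)(F)F)[C@@H:2]2CC[C@H:9]1[C:1]2=[O:3]>>COC(OC)[C:4]1=[CH:9]CC[CH:2]=[C:6]1C(F)(F)F.[C-:1]#[O+:3]` the bonds that have to break are C2-C1 and C9-C1, and the bonds that have to be made are additional bonds between atoms already joined: C2-C6, C4-C9 and C1-O3. As drawn, from left to right, this step is a cheletropic loss of carbon monoxide from a cyclic ketone to a diene.

The reactant is a bridged bicyclic ketone. Its six-membered carbon ring runs through C2, C6, C4, C9 and two methylene groups, and the carbonyl carbon C1 spans this ring as a one-atom bridge between C2 and C9. Each of the two bridgehead carbons, C2 and C9, carries one hydrogen and is a stereocentre. On one side of the ring, the two bridgeheads are linked through the double bond C6-C4, whose carbons hold the substituents: C6 bears a trifluoromethyl group and C4 a dimethoxymethyl group. C2 is attached to C6, and C9 is attached to C4. On the other side, the two methylene groups link the bridgeheads and keep all their bonds.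

C2-C1 breaks and C9-C1 breaks, which frees C1 and O3 as one diatomic molecule. C1-O3, a double bond in the ketone, rises to a triple bond in carbon monoxide, drawn with a formal negative charge on C1 and a formal positive charge on O3. In the ring, C2-C6 rises to a double bond, C4-C9 rises to a double bond, and C6-C4 drops to a single bond. The six-membered ring remains as the diene `COC(OC)[C:4]1=[CH:9]CC[CH:2]=[C:6]1C(F)(F)F`, in which C2 and C9 are alkene carbons with one hydrogen each and the two stereocentres are gone.

Counted from the reactant at its lowest located minimum; in this class one molecule passes through the saddle point; all at B3LYP-D3(BJ)/def2-SVP in the gas phase, the geometries and harmonic frequencies too. Added here is the change in zero-point energy, the energy that a molecule's vibrations keep even at absolute zero. 34.5 kcal/mol in electronic energy, 32.1 kcal/mol with zero-point energy: a correction of -2.4 kcal/mol. 383 reactions of the class are counted: their median correction is -2.5 kcal/mol, and four of five run from -2.8 kcal/mol to -2.3 kcal/mol. Among these reactions a correction of -2.5 kcal/mol brought the electronic barrier to the one with zero-point energy, within a margin of 0.3 kcal/mol, in at least four cases in five. For this reaction the median correction gives 32.0 kcal/mol, the computed barrier 32.1 kcal/mol: a gap of 0.1 kcal/mol, inside the margin.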